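What has to happen in `CCOC(=O)[C:1]#[N+:6][S-:3].Fc1cc(F)cc([C:7]#[N:5])c1>>CCOC(=O)[c:1]1[n:6][s:3][c:7](-c2cc(F)cc(F)c2)[n:5]1`, and how high is the barrier to it?

Two bonds have to be made, C1-N5 and S3-C7, and neither exists in the starting molecules. As drawn, from left to right, this step is a 1,3-dipolar cycloaddition of a nitrile sulfide to a cyano group.

Take the nitrile sulfide from its carbon end. C1 carries the ethyl ester group, attached through the carbonyl carbon, and is joined by a triple bond to N6. N6 bears a formal positive charge and is bonded to S3, a terminal sulfur with a formal negative charge and no other neighbour. The partner is a benzene ring carrying a cyano group and two fluorine atoms, each fluorine meta to the cyano group and meta to the other fluorine. C7 is the cyano carbon, attached to the benzene ring, and N5 is the cyano nitrogen, joined to C7 by a triple bond and bonded to nothing else.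

The carbon end of the nitrile sulfide meets the nitrogen of the cyano group, and its sulfur end meets the cyano carbon. What is new in the product is a five-membered ring of C1, N6, S3, C7 and N5, drawn with no formal charges. C1-N6 and N5-C7, triple bonds in the reactants, are ring bonds there. C1 now bears the ester group and two ring nitrogens, and C7 bears the difluorophenyl group, S3 and N5.

Both barriers are electronic energies in the gas phase, counted from the separated molecules, on geometries from B3LYP-D3(BJ)/def2-SVP. At B3LYP-D3(BJ)/def2-SVP this step's barrier is 4.6 kcal/mol, at ωB97M-V/def2-TZVP 8.3 kcal/mol: a move by +3.7 kcal/mol. That move has a median of +3.6 kcal/mol in its class (38 steps computed alike) and runs from +2.7 kcal/mol to +4.2 kcal/mol in eight of ten: this step lies inside that span. For a next step computed alike expect the barrier at ωB97M-V/def2-TZVP within 0.9 kcal/mol of its barrier at B3LYP-D3(BJ)/def2-SVP plus the class's median: eight of ten or more of the counted steps lay inside. With no median added, this step's two barriers, 4.6 kcal/mol and 8.3 kcal/mol, are 3.7 kcal/mol apart; adding the median gives 8.2 kcal/mol and leaves 0.1 kcal/mol: within the allowance. None of the 38 steps counted is this step.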